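What could a forecaster see here, and what stayed hidden? It had the structures, the bonds that change, the level, the medium and the question asked, while every energy and every distance at the saddle point stayed out of sight. The step as drawn is `C[SiH2:1][CH2:4][C@@H:9](c1c(F)c(F)c(F)c(F)c1F)[F:6]>>C[SiH2:1][F:6].Fc1c(F)c(F)c([CH:9]=[CH2:4])c(F)c1F`. The step drawn here, read from left to right, is a four-centre beta-elimination of a 2-substituted ethylsilane. On the left, Si1 carries a methyl group and two hydrogens and is joined to the methylene carbon C4. C4 is joined to C9, and C9 bears F6 and a pentafluorophenyl ring. On the right, F6 sits on Si1, and C4 and C9 form the vinyl group on the ring. Si1-F6 forms, Si1-C4 breaks and C9-F6 breaks, and C4-C9 rises to a double bond.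

What should such a step cost? The forecaster reasoned that the strong silicon-fluorine bond and the conjugated alkene would make the step clearly exothermic. It expected the silyl group beta to the leaving fluorine to ease the stretching of C9-F6. The forecaster thought the pentafluorophenyl ring would resist cationic character at C9. It reasoned that silicon would already be reaching for fluorine as C9-F6 lengthened. The forecaster judged that poor orbital alignment in the four-centre arrangement would work against the favourable driving force at the barrier. For the geometry, C9-F6 should be strongly stretched, and Si1-F6 should still be clearly longer than in the product. The forecaster argued that the exothermic pull toward the reactant side and the push back from the cyclic constraint would offset each other, and that the saddle point would therefore lie centrally.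

What has to be established before any of this can be tested? There must be a real saddle point joining the two sides. The calculation locates one with a single imaginary frequency of 477i cm-1, and along the path the bonds change in one stage.

Energies come next, and they need a setting. The setting, unless another is named: electronic energy, ωB97M-V/def2-TZVP//B3LYP-D3(BJ)/def2-SVP, the gas phase, with a barrier measured from the reactant at its lowest located minimum. How does the whole step balance? Between its two sides stands a reaction energy of -16.5 kcal/mol in electronic energy between the separate, relaxed molecules of the two sides at ωB97M-V/def2-TZVP//B3LYP-D3(BJ)/def2-SVP in the gas phase. And what does the crossing cost? The computed saddle point lies at a barrier of 33.1 kcal/mol in electronic energy above the reactant at its lowest located minimum at ωB97M-V/def2-TZVP//B3LYP-D3(BJ)/def2-SVP in the gas phase. The blind forecast of 38.0 kcal/mol for the barrier in electronic energy above the reactant at its lowest located minimum at ωB97M-V/def2-TZVP//B3LYP-D3(BJ)/def2-SVP in the gas phase came out 4.9 kcal/mol too high.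

How far has the fluorine moved from carbon at that point? The path runs from C9-F6 at 1.40 Å at the reactant end of the path to C9-F6 at 1.91 Å at the transition state. The forecast of 1.95 Å for C9-F6 came out 0.04 Å too long, which counts as a hit. And how close has it come to silicon? Compare Si1-F6 at 1.64 Å at the product end of the path with Si1-F6 at 1.92 Å at the transition state. The forecast of 1.90 Å for Si1-F6 came out 0.02 Å too short, which counts as a hit. The third bond in question runs from Si1-C4 at 1.91 Å at the reactant end of the path to Si1-C4 at 2.10 Å at the transition state.

Distances alone leave open how much bonding remains, and for that a measure must be named. The charges are IAO charges and the bond orders are of Wiberg's kind, in the IAO basis, at B3LYP-D3(BJ)/def2-SVP. Where does the charge go? On the fluorine it runs from -0.32 e on F6 at the reactant end of the path to -0.52 e on F6 at the transition state. For silicon the span is 0.80 e on Si1 at the reactant end of the path to 0.94 e on Si1 at the transition state.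

Which atoms carry the motion across the saddle point? C9-F6 makes up 60% of the stretching of the three forming and breaking bonds in the imaginary mode. Of the remainder, Si1-F6 makes up 22% of the stretching of the three forming and breaking bonds in the imaginary mode, and Si1-C4 makes up 18% of the stretching of the three forming and breaking bonds in the imaginary mode.

What bonding is left at the saddle point? The optimised structure has Si1-F6 with a bond order of 0.33 at the transition state and C9-F6 with a bond order of 0.30, along with Si1-C4 with a bond order of 0.54 and C4-C9 with a bond order of 1.31. The bond order of Si1-C4 at the transition state, 0.54, is larger than that of C9-F6, 0.30. How much of each change has been covered? Si1-F6 has covered 47% of the way to its product bond order at the transition state. Si1-C4 has covered 39% of the way to its product bond order. C9-F6 has covered 65% of the way to its product bond order. At the transition state, Si1-C4 is less advanced than C9-F6. On average the three forming and breaking bonds stand at 50% of their change in bond order at the transition state. The blind forecast that the transition state would be central holds: the saddle point is central.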